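Let us begin with what the forecaster could see, and what it could not. It had the drawn structures, the list of bonds that change, the method and the question. It had no number from the calculation. You are in the same position for the next few minutes, so look at the reactant, `C[C@@:3]1(c2ccc(Br)cc2)[CH2:5][C:2](=O)[O:9]1`.

What is there to read? A ring of four atoms holds one oxygen and three carbons. C3 carries a methyl group and a bromophenyl ring. C5 is a methylene carbon, and C2 bears the carbonyl oxygen. The products are the alkene `[CH2:5]=[C:3](C)c1ccc(Br)cc1` and carbon dioxide, `O=[C:2]=[O:9]`. Two ring bonds go: C5-C2 breaks and C3-O9 breaks. The other two ring bonds stay, and each is drawn as a double bond in the products.

How did the forecaster go on from there? The forecaster pictured a single motion that would open the ring with the two bonds stretched to unequal degrees. It reasoned that the groups on C3 should decide which bond goes further. The forecaster argued that positive charge on C3 would be spread over the aryl ring and supported by the methyl group, while the departing oxygen would share its negative charge with the fragment around C2. The carbon-oxygen bond was therefore expected to be largely broken at the saddle point. The carbon-carbon bond was expected to be stretched only in part. The forecaster thought that the para bromine would damp the support for the cation slightly. For the height of the climb, the forecaster reasoned that the opening of the small ring and the release of carbon dioxide would push the reaction along, and that the benzylic position should help as well. With one bond advanced, the other partway and the new double bond unfinished, the forecaster judged that the transition state would sit in the middle of the path.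

Now to the optimised structures, bond by bond. Where does the carbon-oxygen bond start, and where is it at the saddle point? The geometry has C3-O9 measuring 1.48 Å at the reactant end of the path, and then C3-O9 measuring 2.28 Å at the transition state. On this distance, the forecast of 2.20 Å for C3-O9 was 0.08 Å too short, which counts as a hit. The carbon-carbon bond is next, with C5-C2 measuring 1.52 Å at the reactant end of the path and then C5-C2 measuring 1.70 Å at the transition state. The forecast of 1.90 Å for C5-C2 was 0.20 Å too long.

Lengths are one measure of how far a bond has come; bond orders are another. A word on terms: by bond order is meant the Wiberg bond order in the IAO basis, by charge the IAO charge, at B3LYP-D3(BJ)/def2-SVP. In the calculation, C3-O9 has covered 84% of the way to its product bond order at the transition state, whereas C5-C2 has covered 29% of the way to its product bond order. Averaging the pair, the two breaking bonds have made 57% of their change in bond order on average. As to where that places the saddle point along the path, the blind forecast that the transition state would be central holds: this is a central transition state.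

That leaves the energy, and you need the convention for it: barriers are counted from the reactant at its lowest located minimum; unless something else is named they are given in electronic energy, in the gas phase, at ωB97M-V/def2-TZVP//B3LYP-D3(BJ)/def2-SVP. How high is the climb? The calculation finds a barrier of 37.5 kcal/mol in electronic energy above the reactant at its lowest located minimum at ωB97M-V/def2-TZVP//B3LYP-D3(BJ)/def2-SVP in the gas phase. Concerning that height, the blind forecast of 31.0 kcal/mol for the barrier in electronic energy above the reactant at its lowest located minimum at ωB97M-V/def2-TZVP//B3LYP-D3(BJ)/def2-SVP in the gas phase was 6.5 kcal/mol too low.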